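`C[C:3](Cl)=[CH2:2].N#Cc1cccc([C:1](=[O:10])[O:5][OH:4])c1>>C[C@:3]1(Cl)[CH2:2][O:4]1.N#Cc1cccc([C:1]([OH:10])=[O:5])c1`

`C[C:3](F)=[CH2:2].N#Cc1cccc([C:1](=[O:10])[O:5][OH:4])c1>>C[C@:3]1(F)[CH2:2][O:4]1.N#Cc1cccc([C:1]([OH:10])=[O:5])c1`

Each of the two reactions drawn here, read from left to right, is an epoxidation of an alkene by a peracid (the Prilezhaev reaction).

Both the chloro member and the fluoro member use the same peracid: a benzene ring with a cyano group and a peroxy acid group in a meta relationship. In the peroxy acid group, C1 carries a doubly bonded O10 and a singly bonded O5. O5 is tied to O4, and O4 carries H4. The alkene also has a common frame in both reactions: a methylene end, C2, is doubly bonded to C3, and C3 carries a methyl group.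

The bond changes are the same in both reactions. C2-O4 forms and C3-O4 forms, closing a three-membered ring of C2, C3 and O4. O4-O5 breaks, O4-H4 breaks, and H4-O10 forms. C2-C3 drops to a single bond, C1-O10 drops to a single bond, and O5-C1 rises to a double bond.

The one group that is changed is the halogen on C3: a chlorine atom in the chloro member, a fluorine atom in the fluoro member. It sits directly on a reacting atom, an alkene carbon that takes on a new bond to O4, and it stays on C3 in the product.

The chloro member gives an epoxide with chlorine and methyl on C3, and the fluoro member gives one with fluorine and methyl on C3. Both leave the benzoic acid that still carries its cyano group, with the former H4 on O10 and O5 as the carbonyl oxygen.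

The geometries come from B3LYP-D3(BJ)/def2-SVP for both levels; no lower barrier is named where the two lie within 1.0 kcal/mol; for either member a barrier is the height above the separated molecules; the numbers compared are electronic energies in the gas phase.

The chloro member's barrier stands at 27.0 kcal/mol and the fluoro member's at 25.6 kcal/mol at M06-2X/def2-TZVP; the gap is 1.4 kcal/mol, and the lower barrier is the fluoro member's.

At ωB97M-V/def2-TZVP the barrier is 23.2 kcal/mol for the chloro member and 21.5 kcal/mol for the fluoro member: the fluoro member has the lower one, by 1.7 kcal/mol.

From M06-2X/def2-TZVP to ωB97M-V/def2-TZVP the chloro member's barrier moves by -3.8 kcal/mol and the fluoro member's by -4.1 kcal/mol; the gap, the fluoro member's barrier less the chloro member's, goes from -1.4 kcal/mol to -1.7 kcal/mol: a move of 0.3 kcal/mol.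

Among 570 counted pairs that 412 reactions of the class form, a barrier's move has a median size of 4.1 kcal/mol, a gap's move one of 0.2 kcal/mol, and eight of ten gaps move by no more than 0.5 kcal/mol; of the 443 pairs whose gap is called at M06-2X/def2-TZVP, the order is kept at ωB97M-V/def2-TZVP by 422, turned round by none and too close to call for 21; this pair is among those counted.

For a further pair of this class, the gap at ωB97M-V/def2-TZVP is estimated as the gap at M06-2X/def2-TZVP, plus or minus 0.5 kcal/mol in eight cases of ten; a single barrier is another matter: its median move, 4.1 kcal/mol, is at least twice the gap's, 0.2 kcal/mol; these numbers are on the change of level alone, not on how true either level is.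

Worked on this pair: a move of 0.3 kcal/mol, within the 0.5 kcal/mol that eight of ten keep; the order of the two holds, with the fluoro member the lower at M06-2X/def2-TZVP as at ωB97M-V/def2-TZVP.

How often such an estimate holds was counted on some computed cases of the class; for further cases it may hold less often.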